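`N#[C:7]/[C:3](=[CH:2]/N)[NH2:8]`

The bonds come first: C2-C7 forms and C3-C7 breaks. In the reactant `N#[C:7]/[C:3](=[CH:2]/N)[NH2:8]` the cyano carbon C7 is attached to C3, which also carries the amino nitrogen N8 and is drawn with a double bond to C2. In the product `N#[C:7][CH:2](N)[C-:3]=[NH2+:8]` the cyano group is attached to C2, next to the amino group that C2 already bore. The cyano group thus passes from one carbon to its neighbour.

What becomes of the atoms it leaves? As drawn, C3-C2 drops to a single bond and C3-N8 rises to a double bond. C3 is written with a negative formal charge and N8 with a positive one, and C3 keeps two neighbours, C2 and N8.

What shape does the saddle point have? C2, C3 and C7 form a three-membered ring of reacting atoms there, with the cyano carbon bridging the two carbons. The fourth labelled atom, N8, stands outside that ring, and so does the changing bond C3-N8.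

At which level were the structures found? The saddle point and the minima on both sides of it were optimised at B3LYP-D3(BJ)/def2-SVP in the gas phase. Every other level enters as a single point on those geometries. For what comes next, energies are given in electronic energy at B3LYP-D3(BJ)/def2-SVP in the gas phase, unless something else is named, and a barrier is counted from the minimum at the reactant end of the path.

How does the height of this saddle point depend on the level chosen? Three other levels are at hand, and each is taken against the geometry's own level.

What does the first of the three levels do? On this point in electronic energy in the gas phase, the change from B3LYP-D3(BJ)/def2-SVP to B3LYP/def2-SVP//B3LYP-D3(BJ)/def2-SVP moves the barrier, counted from the minimum at the reactant end of the path, by 0.1 kcal/mol, which counts as about the same.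

What does the second of the three levels do? Here in electronic energy in the gas phase, the change from B3LYP-D3(BJ)/def2-SVP to M06-2X/def2-TZVP//B3LYP-D3(BJ)/def2-SVP moves the barrier, counted from the minimum at the reactant end of the path, by 0.2 kcal/mol, which counts as about the same.

And the third? For it, in electronic energy in the gas phase, the change from B3LYP-D3(BJ)/def2-SVP to ωB97M-V/def2-TZVP//B3LYP-D3(BJ)/def2-SVP moves the barrier, counted from the minimum at the reactant end of the path, by 0.6 kcal/mol, which counts as about the same.

How high is the barrier itself at each of the four levels? In the same order of levels, on the geometries optimised at B3LYP-D3(BJ)/def2-SVP, the saddle point's and those of the minima on both sides, the barrier in electronic energy above the minimum at the reactant end of the path in the gas phase comes to 67.2 kcal/mol at B3LYP-D3(BJ)/def2-SVP, 67.2 kcal/mol at B3LYP/def2-SVP, 66.9 kcal/mol at M06-2X/def2-TZVP and 66.6 kcal/mol at ωB97M-V/def2-TZVP.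

Where does the product minimum lie against the reactant minimum? The optimised end points are separated by a 43.0 kcal/mol reaction energy in electronic energy between the minima at the two ends of the path at B3LYP-D3(BJ)/def2-SVP in the gas phase. The single points of the first of the three other levels yield a 43.1 kcal/mol reaction energy in electronic energy between the minima at the two ends of the path at B3LYP/def2-SVP//B3LYP-D3(BJ)/def2-SVP in the gas phase. Next in the order of levels stands a 40.5 kcal/mol reaction energy in electronic energy between the minima at the two ends of the path at M06-2X/def2-TZVP//B3LYP-D3(BJ)/def2-SVP in the gas phase. The series closes with a 38.0 kcal/mol reaction energy in electronic energy between the minima at the two ends of the path at ωB97M-V/def2-TZVP//B3LYP-D3(BJ)/def2-SVP in the gas phase.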